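`O=[C:8]=[CH:4]Br.CCO[CH:6]=[CH2:9]`

Which bonds between C4, C8, C6 and C9 have to be made and broken in `O=[C:8]=[CH:4]Br.CCO[CH:6]=[CH2:9]>>CCO[C@H:6]1[C:8](=O)[C@@H:4](Br)[CH2:9]1`? The step drawn here, read from left to right, is a [2+2] cycloaddition of a ketene with an alkene to a cyclobutanone.

What are the two molecules? In the ketene `O=[C:8]=[CH:4]Br`, C8 bears the oxygen and is double-bonded to C4, which carries bromine and one hydrogen. In the alkene `[CH2:9]=[CH:6]OCC`, an ethyl vinyl ether, C6 carries the ethoxy oxygen and one hydrogen and is double-bonded to the methylene end C9.

Which bonds change? C4-C9 forms, and C8-C6 forms. C4-C8 drops to a single bond, and C6-C9 drops to a single bond.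

What does the product look like? In `CCO[C@@H:6]1[CH2:9][C@H:4](Br)[C:8]1=O`, a ring of four carbons has C8 as its carbonyl carbon, between C4 and C6. C4 and C6 are stereocentres, each drawn with one configuration.

Barriers are told in electronic energy, at B3LYP-D3(BJ)/def2-SVP; the zero of every barrier is the separated molecules; nothing was optimised in a solvent model: the gas-phase geometries are kept, and the energy in such a model is computed on them as they are.

For this step a barrier of 21.7 kcal/mol in the gas phase stands beside one of 17.9 kcal/mol in a conductor-like polarizable continuum model of acetonitrile; that makes a shift of -3.8 kcal/mol.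

Among the steps counted for the class, 72 in all, the median of the shifts is -3.5 kcal/mol, and -5.8 kcal/mol to -1.8 kcal/mol is the span of eight in ten; this step belongs to those counted and lies within that span.

As for a further step of this class, the barrier in the conductor-like model of acetonitrile is estimated as the one in the gas phase less 3.5 kcal/mol; the margin that goes with the estimate is 2.3 kcal/mol, the span's greatest distance from the median; the margin is as wide as the shift scatters in the class and says nothing of a model's accuracy; at 2.3 kcal/mol the margin is over half of the median's 3.5 kcal/mol: the rule says which way the barrier shifts rather than how far.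

Taking this step as the case, 21.7 kcal/mol less 3.5 kcal/mol is 18.2 kcal/mol; in the conductor-like model of acetonitrile the calculation finds 17.9 kcal/mol, and that leaves 0.3 kcal/mol, inside the margin; had nothing been taken off, 3.8 kcal/mol would lie between the two.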